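In `O[C:9](O)=[O:1].C[C:2](C)=[NH:7]>>C[C:2]1(C)[O:1][C:9](O)(O)[NH:7]1`, the carbon C9 of carbonic acid carries two hydroxyl groups and a double bond to O1, an oxygen with no hydrogen on it, while the carbon C2 of acetone imine carries two methyl groups and a double bond to N7, a nitrogen with one hydrogen. The bonds that change in this step: a carbon-nitrogen bond forms, a carbon-oxygen bond forms, a carbon-nitrogen double bond becomes a single bond and a carbon-oxygen double bond becomes a single bond; the members of its class, steps that start from two molecules, drawn from a public data set and recomputed here, share this pattern. Membership goes by the changing bonds and by which of them share an atom, not by what else the molecules bear; the largest member has 9 non-hydrogen atoms. Carbonic acid has one carbon and three oxygens, and O1 is the one doubly bonded among them. The imine has three carbons in a row, with C2 in the middle and N7 on it. Neither C2 nor C9 bears a hydrogen in its reactant. Each molecule brings one double bond to the step, with a carbon at one end and a heteroatom at the other. The atoms pair crosswise: the new bond N7-C9 forms from the nitrogen of the imine to the carbon of the acid, and the new bond C2-O1 forms from the carbon of the imine to the oxygen of the acid. C9-O1 drops to a single bond, and C2-N7 drops to a single bond. At the saddle point the reacting atoms C2, N7, C9 and O1 form a ring of four atoms. New in the product is a four-membered ring of two carbons, one oxygen and one nitrogen, in which O1 and N7 each bridge C2 and C9; C2 now bears two methyl groups besides them, C9 two hydroxyl groups. The geometries come from B3LYP-D3(BJ)/def2-SVP; the barriers, electronic energies in the gas phase, count from the separated molecules. 49.3 kcal/mol at B3LYP/def2-SVP, 44.1 kcal/mol at B3LYP-D3(BJ)/def2-SVP: this step's barrier moves by -5.2 kcal/mol between the two. Among the 88 steps of its class computed alike the median move is -4.7 kcal/mol; between -5.9 kcal/mol and -3.9 kcal/mol lie eight of ten: this step lies inside that span. For a next step of this class computed alike, add the class's median to its barrier at B3LYP/def2-SVP and allow 1.2 kcal/mol either way for the barrier at B3LYP-D3(BJ)/def2-SVP: it held in eight of ten or more of these steps. Left as it stands, this step's 49.3 kcal/mol at B3LYP/def2-SVP lies 5.2 kcal/mol from its barrier at B3LYP-D3(BJ)/def2-SVP; adding the median gives 44.6 kcal/mol and leaves 0.5 kcal/mol: within the allowance. This step is itself among the 88 steps counted.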